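A: Start with the reactant as drawn, `O[C:7]1=[C:1](O)C[CH2:5][C:4]1=[O:3]`. It is a five-membered carbon ring. C4 is a ketone carbon bearing O3, with the methylene C5 on one side and C7 on the other. C7 and C1 share a double bond, and each of them carries a hydroxyl group.

B: And the product?

A: `O[C:7](=[C:4]=[O:3])[C:1]1(O)C[CH2:5]1`. C5-C4 breaks and C5-C1 forms, so the methylene moves from the carbonyl carbon across to C1. C1 ends up in a three-membered ring with C5 and the other methylene, still holding its hydroxyl group. C7-C1 drops to a single bond, and C7-C4 rises to a double bond, which leaves C4 doubly bonded on both sides, to C7 and to O3.

B: Which atoms take part at the saddle point?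

A: C5, C4, C7 and C1; the reacting atoms form a ring of four atoms there.

B: Before any energy, what is the convention?

A: For everything that comes next, the level is B3LYP-D3(BJ)/def2-SVP in the gas phase and the energies are given in electronic energy, unless something else is named; a barrier is counted from the minimum at the reactant end of the path.

B: The other levels are single points on those same optimised structures, saddle point and both minima. How does the barrier respond when the dispersion-corrected level is left?

A: Taking the uncorrected variant to begin with, set against B3LYP-D3(BJ)/def2-SVP, B3LYP/def2-SVP//B3LYP-D3(BJ)/def2-SVP moves the barrier, counted from the minimum at the reactant end of the path, by 0.3 kcal/mol, which counts as about the same, both in electronic energy in the gas phase.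

B: And the level that changes both method and basis set?

A: There, set against B3LYP-D3(BJ)/def2-SVP, ωB97M-V/def2-TZVP//B3LYP-D3(BJ)/def2-SVP moves the barrier, counted from the minimum at the reactant end of the path, by 1.0 kcal/mol, which counts as about the same, both in electronic energy in the gas phase.

B: How high is the climb itself, level by level?

A: In that order of levels, on the geometries optimised at B3LYP-D3(BJ)/def2-SVP, the saddle point's and those of the minima on both sides, the barrier in electronic energy above the minimum at the reactant end of the path in the gas phase comes to 82.5 kcal/mol at B3LYP-D3(BJ)/def2-SVP, 82.2 kcal/mol at B3LYP/def2-SVP and 83.5 kcal/mol at ωB97M-V/def2-TZVP.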